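`CO[B:2](OC)[CH2:4]/[CH:7]=[CH:3]/Cl.C[CH:6]=[O:9]`

The ring of atoms in which the bonds change has six members, B2, C4, C7, C3, C6 and O9, and all six carry their labels in the reaction as drawn: `CO[B:2](OC)[CH2:4]/[CH:7]=[CH:3]/Cl.C[CH:6]=[O:9]>>CO[B:2](OC)[O:9][C@@H:6](C)[C@H:3](Cl)[CH:7]=[CH2:4]`. As drawn, from left to right, this step is an allylboration of an aldehyde. On the left stand two molecules. One is a boron ester, `CO[B:2]([CH2:4]/[CH:7]=[CH:3]/Cl)OC`: B2 carries two methoxy groups and C4, the end carbon of a three-carbon chain whose double bond lies between C7 and C3. C3 bears a chlorine, and the drawing puts that chlorine trans to C4 across the double bond. The other is acetaldehyde, `C[CH:6]=[O:9]`, with a methyl group on its carbonyl carbon C6 and with O9 as its carbonyl oxygen. On the right stands one molecule, `[CH2:4]=[CH:7][C@@H:3](Cl)[C@H:6](C)[O:9][B:2](OC)OC`, a borate ester in which B2 is bonded to three oxygens. Two bonds are new: C3-C6 joins the chain to the former aldehyde carbon, and B2-O9 joins boron to the former carbonyl oxygen. One bond is gone, C4-B2. Within the chain, C3-C7 drops to a single bond and C7-C4 rises to a double bond, giving a vinyl group on C3 with C4 as its methylene end. O9-C6 drops to a single bond. C3, with its chlorine, and C6, with its methyl group, are neighbouring stereocentres in the product, each drawn with a defined configuration.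

Each reaction energy is the difference between the separate, relaxed molecules of the two sides: what the product side has, less what the reactant side has; energies, geometries and harmonic frequencies alike come from B3LYP-D3(BJ)/def2-SVP, gas phase; in this class two molecules become one; free energies are for ideal gases at 298.15 K, each species at 1 atm. This step has an electronic reaction energy of -46.2 kcal/mol; in free energy it stands at -29.4 kcal/mol: a correction of +16.8 kcal/mol. By itself the entropy term is +13.5 kcal/mol: of two molecules' translation and rotation only one molecule's is left in the product; the remaining +3.3 kcal/mol of the correction comes from zero-point energy and thermal enthalpy. Class aside, over 22,021 computed steps in which two molecules become one, none larger than 28 non-hydrogen atoms, the median of the corrections is +18.1 kcal/mol and four in five fall between +16.1 kcal/mol and +19.7 kcal/mol; a step of an unknown class can go by this: add 18.1 kcal/mol to its electronic reaction energy, give or take 2.0 kcal/mol. That margin comes from the classes counted, most of them cycloadditions, and does not hold for every class: many steps that join two molecules add only about 15 kcal/mol. Within the class, over 98 counted steps, the correction has its median at +16.9 kcal/mol; +15.9 kcal/mol to +18.5 kcal/mol holds four of five; this step lies inside that range. To estimate the reaction energy in free energy of a further step of this class, add 16.9 kcal/mol to its electronic reaction energy and allow 1.6 kcal/mol, as far as that range reaches from the median; the two margins come from how far the corrections scatter; the error of the level itself is in neither. The coarser rule, worked on this step, gives -28.1 kcal/mol where the calculation has -29.4 kcal/mol: 1.3 kcal/mol apart, inside the coarser rule's margin of 2.0 kcal/mol. By the class's median, -46.2 kcal/mol plus 16.9 kcal/mol, the estimate for this step is -29.3 kcal/mol: a gap of 0.1 kcal/mol to the computed -29.4 kcal/mol, inside the class's margin of 1.6 kcal/mol; the nearer estimate is the class's.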